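Start with what sits where. In the diene `CC[C:1]1=[CH:5][CH:9]=[CH:8]C1` the ethyl group is on C1, one end of the diene inside a five-membered ring, and C8 at the other end carries only hydrogen. In `[CH2:4]=[C:3](C#N)C#N` both cyano groups are on C3, and C4 is a plain methylene end. The new bonds are C1-C3 and C8-C4. C5-C9 rises to a double bond, while C1-C5, C9-C8 and C3-C4 each drop to a single bond. At the transition state the reacting atoms form a ring of six atoms. The product `CC[C@@:1]12[CH:5]=[CH:9][C@@H:8]([CH2:4][C:3]1(C#N)C#N)C2` has the ethyl-bearing C1 next to the dicyano carbon C3.

Now the expectation from the structures alone. The forecaster reasoned that the two cyano groups make the alkene a strong electron acceptor, and that the ethyl group pushes up the filled orbital of the diene. It reasoned that the ring already locks the diene in its reactive shape. The bond to the dicyano carbon was expected to be the weakly developed one at the saddle point, so the forecaster thought that the substituent on C1 would cost little there. The barrier should therefore come out low. For the reaction energy, the forecaster argued that two pi bonds become two sigma bonds, and it thought that the new quaternary centre would make the product slightly less favourable than in the parent case.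

Convention for these notes: energies are given in electronic energy at ωB97M-V/def2-TZVP//B3LYP-D3(BJ)/def2-SVP in the gas phase, unless something else is named, and a barrier is counted from the separated molecules. The calculation finds a 2.9 kcal/mol barrier in electronic energy above the separated molecules at ωB97M-V/def2-TZVP//B3LYP-D3(BJ)/def2-SVP in the gas phase. The blind forecast of 11.0 kcal/mol for the barrier in electronic energy above the separated molecules at ωB97M-V/def2-TZVP//B3LYP-D3(BJ)/def2-SVP in the gas phase was 8.1 kcal/mol too high. On the product side: the blind forecast of -36.0 kcal/mol for the reaction energy in electronic energy between the separate, relaxed molecules of the two sides at ωB97M-V/def2-TZVP//B3LYP-D3(BJ)/def2-SVP in the gas phase was 3.1 kcal/mol too low.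

Next, the same saddle point in other kinds of energy. With zero-point energy included I get a 4.7 kcal/mol barrier in electronic energy with zero-point energy above the separated molecules at ωB97M-V/def2-TZVP//B3LYP-D3(BJ)/def2-SVP in the gas phase. The enthalpy of activation is the enthalpy of the transition state minus that of the starting molecules, meaning electronic energy plus zero-point and thermal terms. Here it is a 4.1 kcal/mol barrier in enthalpy above the separated molecules at ωB97M-V/def2-TZVP//B3LYP-D3(BJ)/def2-SVP in the gas phase. The step to free energy comes next: going from electronic energy to free energy (harmonic, 1 atm) at B3LYP-D3(BJ)/def2-SVP in the gas phase raises the barrier, counted from the separated molecules, by 14.9 kcal/mol. The result is a 17.8 kcal/mol barrier in free energy (harmonic, 1 atm) above the separated molecules at ωB97M-V/def2-TZVP//B3LYP-D3(BJ)/def2-SVP in the gas phase. Treating the low modes differently gives an 18.3 kcal/mol barrier in free energy (low modes after Grimme, 1 atm) above the separated molecules at ωB97M-V/def2-TZVP//B3LYP-D3(BJ)/def2-SVP in the gas phase. Changing the standard state as well leaves a 16.4 kcal/mol barrier in free energy (low modes after Grimme, 1 M) above the separated molecules at ωB97M-V/def2-TZVP//B3LYP-D3(BJ)/def2-SVP in the gas phase.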